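`CC(=O)O[C@H:9]1[CH:1]=[CH:5][CH2:8][S:2]1(=O)=O`

Right, the bonds. C9-S2 breaks and C8-S2 breaks, so two bonds break. C9-C1 rises to a double bond. C5-C8 rises to a double bond. C1-C5 drops to a single bond. That is the whole list of changes, and I keep it in front of me.

Now the starting material. `CC(=O)O[C@H:9]1[CH:1]=[CH:5][CH2:8][S:2]1(=O)=O` is a ring of five atoms: S2, C9, C1, C5 and C8. I count them again and stay at five. C9 carries the acetoxy group. C1 and C5 share the ring's double bond. S2 carries two oxygens. C8 is a plain methylene in the ring.

Then the products. The open chain `[CH2:8]=[CH:5]/[CH:1]=[CH:9]/OC(C)=O` keeps the acetoxy group on C9, and C8 is its methylene end. The other product is `O=[S:2]=O`, which holds S2 and its two oxygens. So this step opens the ring and expels S2.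

One saddle point joins the two sides. It was optimised at B3LYP-D3(BJ)/def2-SVP, and so were the minima on both sides. That is the geometry's own level. Every other level I use is a single point on those geometries. Three questions stay open. What does going to each other level do to the barrier? How high is the barrier at each level? What is the reaction energy at each level?

I fix my reference now. What follows is electronic energy at B3LYP-D3(BJ)/def2-SVP in the gas phase wherever nothing else is named, with each barrier counted from the reactant at its lowest located minimum.

Shifts come ahead of heights. I begin on the same basis set. Set against B3LYP-D3(BJ)/def2-SVP, B3LYP/def2-SVP//B3LYP-D3(BJ)/def2-SVP lowers the barrier, counted from the reactant at its lowest located minimum, by 1.6 kcal/mol, both in electronic energy in the gas phase. Staying on that basis set, I turn to the next functional: set against B3LYP-D3(BJ)/def2-SVP, PBE0-D3(BJ)/def2-SVP//B3LYP-D3(BJ)/def2-SVP raises the barrier, counted from the reactant at its lowest located minimum, by 6.1 kcal/mol, both in electronic energy in the gas phase. The remaining level changes functional and basis set at once. Set against B3LYP-D3(BJ)/def2-SVP, M06-2X/def2-TZVP//B3LYP-D3(BJ)/def2-SVP raises the barrier, counted from the reactant at its lowest located minimum, by 10.5 kcal/mol, both in electronic energy in the gas phase.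

Now the heights themselves, in the same order. I start from the geometry's own level, with a 16.2 kcal/mol barrier in electronic energy above the reactant at its lowest located minimum at B3LYP-D3(BJ)/def2-SVP in the gas phase. Next I write down a 14.7 kcal/mol barrier in electronic energy above the reactant at its lowest located minimum at B3LYP/def2-SVP//B3LYP-D3(BJ)/def2-SVP in the gas phase. Then comes a 22.3 kcal/mol barrier in electronic energy above the reactant at its lowest located minimum at PBE0-D3(BJ)/def2-SVP//B3LYP-D3(BJ)/def2-SVP in the gas phase. The last of the four is a 26.7 kcal/mol barrier in electronic energy above the reactant at its lowest located minimum at M06-2X/def2-TZVP//B3LYP-D3(BJ)/def2-SVP in the gas phase.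

That leaves the two sides themselves, the ring against the open chain and `O=S=O`. I keep the same order of levels. The geometry's own level has a reaction energy of 3.0 kcal/mol in electronic energy between the separate, relaxed molecules of the two sides at B3LYP-D3(BJ)/def2-SVP in the gas phase. Beside it I note a reaction energy of -5.8 kcal/mol in electronic energy between the separate, relaxed molecules of the two sides at B3LYP/def2-SVP//B3LYP-D3(BJ)/def2-SVP in the gas phase. Then comes a reaction energy of 13.6 kcal/mol in electronic energy between the separate, relaxed molecules of the two sides at PBE0-D3(BJ)/def2-SVP//B3LYP-D3(BJ)/def2-SVP in the gas phase. I close with a reaction energy of 11.5 kcal/mol in electronic energy between the separate, relaxed molecules of the two sides at M06-2X/def2-TZVP//B3LYP-D3(BJ)/def2-SVP in the gas phase.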